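What exactly is on the page? The reaction as drawn is `C#[CH:6].N[C:7](=O)[CH3:4]>>[CH4:4].C#[C:6][C:7](N)=O`. At first sight the forecaster thought of this step as an exchange of two sigma bonds across four centres in one motion. It reasoned that a thermal exchange of two saturated sigma bonds would have no low-lying orbital pathway. The barrier should therefore stand above ordinary pericyclic barriers. The forecaster expected H6 to stand roughly midway between C6 and C4 and a little nearer C6 because H6 leaves a strong bond for a weaker one, but that reasoning is mistaken, since by the Hammond postulate such a transfer tends to put the hydrogen nearer the atom that receives it. On the forecaster's reasoning, C6-H6 should be somewhat stretched, and C4-H6 should stay a little longer than it. The carbon-carbon bonds should be partly formed and partly broken. The forecaster concluded that the transition state would be central.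

Each of those claims needs a number, and each number needs a plain account of the atoms behind it. Who carries what? Partner A is `C#[CH:6]`, which bears C6 and H6, and partner B is `[CH3:4][C:7](N)=O`, which bears C4 and C7. C6 holds H6 at the end of a triple bond. C7 holds the carbonyl oxygen, the nitrogen and the methyl carbon C4. C6-H6 breaks and C4-C7 breaks, while C4-H6 forms and C7-C6 forms. The reacting atoms form a ring of four atoms at the transition state.

How far has H6 moved from C6? The optimised structures hold a C6-H6 distance of 1.08 Å at the reactant end of the path and a C6-H6 distance of 1.58 Å at the transition state. The forecast of 1.35 Å for C6-H6 came out 0.23 Å too short. And how close has H6 come to C4? The calculation places a C4-H6 distance of 1.10 Å at the product end of the path beside a C4-H6 distance of 1.29 Å at the transition state. The forecast of 1.45 Å for C4-H6 came out 0.16 Å too long.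

What of the two bonds between carbons? One of them shows a C4-C7 distance of 1.52 Å at the reactant end of the path and a C4-C7 distance of 2.01 Å at the transition state. The new bond between the two fragments shows a C7-C6 distance of 2.15 Å and a C7-C6 distance of 1.47 Å at the product end of the path.

Distances in ångström cannot be compared fairly across different kinds of bond, so a common measure has to be found. Charges are IAO charges and bond orders are Wiberg bond orders in the IAO basis, at B3LYP-D3(BJ)/def2-SVP. For the pair that forms, C4-H6 stands at 42% of its change in bond order at the transition state, and C7-C6 stands at 27% of its change in bond order. For the pair that breaks, C6-H6 stands at 75% of its change in bond order, and C4-C7 stands at 63% of its change in bond order. Across the whole step, on average the four forming and breaking bonds stand at 52% of their change in bond order. What kind of transition state is this, then? The blind forecast that the transition state would be central holds: this is a central transition state. As for the course of the path, the path has a single stage.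

The remaining questions concern energy, and an energy means nothing until its terms are stated. Energies are given in electronic energy at ωB97M-V/def2-TZVP//B3LYP-D3(BJ)/def2-SVP in the gas phase, unless something else is named, and a barrier is counted from the separated molecules. What does it cost to bend each molecule into the geometry of the saddle point? The electronic distortion energy of partner B at B3LYP-D3(BJ)/def2-SVP in the gas phase, 48.4 kcal/mol, is smaller than that of partner A, 53.0 kcal/mol. What acts between the two once they are bent? The calculation has an electronic interaction energy of -6.9 kcal/mol between the two distorted partners at the transition state at B3LYP-D3(BJ)/def2-SVP in the gas phase. Which pair of frontier orbitals deserves attention? The gap from the HOMO of partner A to the LUMO of partner B at B3LYP-D3(BJ)/def2-SVP, 8.8 eV, is larger than the gap from the HOMO of partner B to the LUMO of partner A at B3LYP-D3(BJ)/def2-SVP, 7.7 eV. Where does the step end, measured against its start? The balance between the two sides is a -1.3 kcal/mol reaction energy in electronic energy between the separate, relaxed molecules of the two sides at ωB97M-V/def2-TZVP//B3LYP-D3(BJ)/def2-SVP in the gas phase.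

That leaves the height of the saddle point itself. One figure is a barrier in electronic energy above the separated molecules at B3LYP-D3(BJ)/def2-SVP in the gas phase that comes to 94.6 kcal/mol. The other figure is a barrier in electronic energy above the separated molecules at ωB97M-V/def2-TZVP//B3LYP-D3(BJ)/def2-SVP in the gas phase that comes to 99.9 kcal/mol. The blind forecast of 90.0 kcal/mol for the barrier in electronic energy above the separated molecules at ωB97M-V/def2-TZVP//B3LYP-D3(BJ)/def2-SVP in the gas phase came out 9.9 kcal/mol too low.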